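What can be said before any number is brought? Only what the drawing shows. One partner is `CC(=O)[N-:3][N+:8](C)=[CH2:7]`. In it N3 carries a formal negative charge and an acetyl group, N8 carries a formal positive charge and a methyl group, and C7 is a methylene end doubly bonded to N8. The other partner is `COC(=O)[CH:5]=[CH2:2]`. There C2 is an unsubstituted methylene end, and C5 bears the methyl ester group.

The product is `COC(=O)[C@@H:5]1[N:3](C(C)=O)[N:8](C)[CH2:7][CH2:2]1`, a saturated ring of five atoms with both nitrogens in it. To get there, C7-C2 forms and N3-C5 forms. C7-N8 drops to a single bond, and C2-C5 drops to a single bond. The formal charges on N3 and N8 are gone in the product. The transition state located for this pairing is the endo one, with the acrylate in its s-cis form.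

That leaves three things open. Do the two new bonds change together, or one after the other? Where on the path does the top of the energy lie? How high is it?

None of these can be answered until the terms are fixed. For the bonds, by bond order is meant the Wiberg bond order in the IAO basis, by charge the IAO charge. For the heights, energies are given in electronic energy at B3LYP-D3(BJ)/def2-SVP in the gas phase, unless something else is named, and a barrier is counted from the complex of the two partners.

The place to look on the way up is the pair of gaps between the partners, from methylene end to methylene end and from N3 to the ester-bearing carbon. In the calculation, 24% into the stretch of the path in which the bonds change, the electronic energy at B3LYP-D3(BJ)/def2-SVP in the gas phase stands at 6.4 kcal/mol above the complex of the two partners; C7-C2 is 2.34 Å long (bond order 0.22), N3-C5 is 2.50 Å long (0.13).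

Where is the summit, then? According to the computed path, the transition state comes at 37% of the stretch of the path in which the bonds change. How high is it? The climb comes out as a 7.7 kcal/mol barrier in electronic energy above the complex of the two partners at B3LYP-D3(BJ)/def2-SVP in the gas phase. A sceptic asks for a second opinion on the same geometry, and a single-point energy returns an 11.9 kcal/mol barrier in electronic energy above the complex of the two partners at ωB97M-V/def2-TZVP//B3LYP-D3(BJ)/def2-SVP in the gas phase.

One height on one geometry says nothing about sequence, and that question is still open. As for the sequence, along the path C7-C2 changes before N3-C5. How is that order located on the path? For the carbon-carbon bond, C7-C2 reaches half of its change at 41% of the stretch of the path in which the bonds change. For the bond to nitrogen, N3-C5 reaches half of its change at 67% of that stretch.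

Is there a resting place between the two closures? On the shape of the profile, the path has a single stage.

What remains to check is the product end, where the ring atoms are all in contact and the two new bonds can be inspected side by side. At that end, 99% into the stretch of the path in which the bonds change, the electronic energy at B3LYP-D3(BJ)/def2-SVP in the gas phase stands at 23.5 kcal/mol below the complex of the two partners; C7-C2 is 1.55 Å long (bond order 0.97), N3-C5 is 1.62 Å long (0.87).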